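What sits on the reacting atoms of `F[C:3](=[CH2:8])[CH:1]=[O:2].C1C[CH:5]=[CH:7]O1>>F[C:3]1=[CH:1][O:2][C@H:5]2CCO[C@H:7]2[CH2:8]1`? On the left, `[CH2:8]=[C:3](F)[CH:1]=[O:2]` is an unsaturated aldehyde: C1 is the aldehyde carbon, double-bonded to O2 and carrying one hydrogen, and the neighbouring C3 carries a fluorine and a double bond to the methylene end C8. Beside it stands `[CH:5]1=[CH:7]OCC1`, a five-membered ring with one oxygen. Its C7 is bonded to the ring oxygen, its C5 to a ring methylene, and these two carbons share a double bond and carry one hydrogen each.

The step drawn here, read from left to right, is a hetero-Diels-Alder reaction of a heterodiene with an alkene.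

What stands on the right? The single molecule `F[C:3]1=[CH:1][O:2][C@H:5]2CCO[C@H:7]2[CH2:8]1` has two fused rings: the five-membered ring of the alkene now shares C7-C5 with a new six-membered ring of C3, C1, O2, C5, C7 and C8.

Which bonds are new? C8-C7 forms, and O2-C5 forms.

Which bonds are gone? No bond breaks outright. Of the three double bonds drawn on the left, C8-C3 drops to a single bond, C1-O2 drops to a single bond and C7-C5 drops to a single bond, while C3-C1 rises to a double bond.

What do the reacting atoms carry now? C5 bears O2, and C7 bears the ring oxygen and C8.

Electronic energies in the gas phase are used throughout; the geometries come from B3LYP-D3(BJ)/def2-SVP and stay the same at both levels; by reaction energy is meant the difference between the separate, relaxed molecules of the two sides.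

For this step the calculation gives a reaction energy of -23.3 kcal/mol at B3LYP/def2-SVP and of -29.6 kcal/mol at B3LYP-D3(BJ)/def2-SVP; that is a shift of -6.3 kcal/mol.

Within the class, over 174 counted steps, shifts run from -8.8 kcal/mol to -5.6 kcal/mol in eight cases of ten, with a median of -6.8 kcal/mol; this step, one of those counted, lies inside that span.

On a further step of the class, take 6.8 kcal/mol off its reaction energy at B3LYP/def2-SVP to estimate the one at B3LYP-D3(BJ)/def2-SVP, usually to within 2.0 kcal/mol, as far as that span reaches from the median; what the margin covers is the shift's spread among the counted steps, not the error of either level.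

This step by the rule: -23.3 kcal/mol less 6.8 kcal/mol comes to -30.1 kcal/mol, where B3LYP-D3(BJ)/def2-SVP gives -29.6 kcal/mol, a gap of 0.5 kcal/mol, inside the margin.

How often such an estimate holds was counted on some computed cases of the class; for further cases it may hold less often.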